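Which bonds have to be made and which broken in `CO[c:8]1[cH:4][cH:3]o[cH:2]1.c1ccc([N:5]=[O:7])cc1>>CO[C:8]1=[CH:4][C@H:3]2O[C@@H:2]1[O:7][N:5]2c1ccccc1`? Two bonds form, C3-N5 and C2-O7. None is drawn as breaking outright, but C3-C4 drops to a single bond, C8-C2 drops to a single bond, and N5-O7 drops to a single bond, while C4-C8 rises to a double bond. As drawn, from left to right, this step is a hetero-Diels-Alder reaction of a diene with a heterodienophile. The transition state is the exo one, and its reacting atoms form a ring of six atoms.

A sceptic wants to know what height this saddle point has, and before that what the word barrier is to mean. Which kind of energy is meant? Counted from where? A figure needs those answers attached. Convention comes first: here the level is ωB97M-V/def2-TZVP//B3LYP-D3(BJ)/def2-SVP in the gas phase, energies are told in electronic energy and a barrier is measured from the separated molecules, save where something else is named. Start with the bare count: the calculation finds a barrier of 18.8 kcal/mol at ωB97M-V/def2-TZVP//B3LYP-D3(BJ)/def2-SVP in the gas phase, in electronic energy, above the separated molecules.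

What do the vibrations do to that figure? Once they enter, the saddle point carries a barrier of 19.9 kcal/mol at ωB97M-V/def2-TZVP//B3LYP-D3(BJ)/def2-SVP in the gas phase, in electronic energy with zero-point energy, above the separated molecules. The next kind of energy brings a barrier of 19.4 kcal/mol at ωB97M-V/def2-TZVP//B3LYP-D3(BJ)/def2-SVP in the gas phase, in enthalpy, above the separated molecules. The quantity of activation that enters the rate constant is the reversible work, at fixed temperature and pressure, of going from the starting point to the transition state. Which treatment of the vibrations stands behind it? The plain one yields a barrier of 33.1 kcal/mol at ωB97M-V/def2-TZVP//B3LYP-D3(BJ)/def2-SVP in the gas phase, in free energy (harmonic, 1 atm), above the separated molecules. With the low modes handled differently, the figure is a barrier of 33.9 kcal/mol at ωB97M-V/def2-TZVP//B3LYP-D3(BJ)/def2-SVP in the gas phase, in free energy (low modes after Grimme, 1 atm), above the separated molecules. And the standard state? A change of it brings a barrier of 32.0 kcal/mol at ωB97M-V/def2-TZVP//B3LYP-D3(BJ)/def2-SVP in the gas phase, in free energy (low modes after Grimme, 1 M), above the separated molecules.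

Every one of these counts began at the separated molecules. Two partners can first meet in a complex, though, and that minimum at the reactant end of the path is a starting point of its own. The calculation assigns it a barrier of 22.1 kcal/mol at ωB97M-V/def2-TZVP//B3LYP-D3(BJ)/def2-SVP in the gas phase, in electronic energy, above the complex of the two partners. Among the free energies, its counterpart is a barrier of 24.3 kcal/mol at ωB97M-V/def2-TZVP//B3LYP-D3(BJ)/def2-SVP in the gas phase, in free energy (low modes after Grimme, 1 atm), above the complex of the two partners. How far apart do the two zeros lie? Counted from the complex of the two partners the barrier in electronic energy at B3LYP-D3(BJ)/def2-SVP in the gas phase is 5.9 kcal/mol higher than counted from the separated molecules. Keep basis-set superposition in mind: with a double-zeta basis, partners that sit close use each other's basis functions, so the complex and the saddle point both come out a few kcal/mol too low relative to the separated molecules.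

Where does the step lead, once the product `COC1=C[C@H]2O[C@@H]1ON2c1ccccc1` is reached? The path shows a reaction energy of 3.2 kcal/mol at B3LYP-D3(BJ)/def2-SVP in the gas phase, in electronic energy, between the minima at the two ends of the path. The step has a reaction energy of -3.6 kcal/mol at ωB97M-V/def2-TZVP//B3LYP-D3(BJ)/def2-SVP in the gas phase, in electronic energy, between the minima at the two ends of the path.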